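`CC(=O)c1ccc(-c2cc[c:5]([N:1]=[N+:7]=[N-:9])[n:6]c2)cc1`

One bond has to be made, N6-N9, and no bond has to be broken. The reactant `CC(=O)c1ccc(-c2cc[c:5]([N:1]=[N+:7]=[N-:9])[n:6]c2)cc1` is a pyridine ring that carries an azide group on C5, the ring carbon directly bonded to the ring nitrogen N6. The azide chain runs from C5 through N1 and N7 to N9: N1 is the atom bonded to C5, N7 is the central atom with a formal positive charge, and N9 is the terminal atom with a formal negative charge. In this structure N9 is bonded to N7 alone, and N6 has two ring neighbours, C5 and an unsubstituted ring carbon. The ring carbon para to C5 carries a phenyl ring, which bears an acetyl group para to the bond between the two rings. One unsubstituted ring carbon separates this aryl-bearing carbon from N6, and two separate it from C5 on the other side.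

Both reacting ends belong to the same molecule. The terminal atom N9 joins the ring nitrogen N6, so N6-N9 forms and a ring closes. C5-N1 gains double-bond character, and N7-N9, drawn as a double bond in the azide, becomes a bond of the new ring.

The product `CC(=O)c1ccc(-c2cc[c:5]3[n:1][n:7][n:9][n:6]3c2)cc1` is a bicyclic system, a five-membered tetrazole ring fused to a six-membered ring, and it is drawn with no formal charges. The atoms C5 and N6 are shared by both rings, and the tetrazole ring runs through C5, N1, N7, N9 and N6. N6 is now bonded to C5, to the unsubstituted ring carbon and to N9. The aryl group stays on the same carbon of the six-membered ring, and the acetyl group stays para on the phenyl ring. Reactant and product are isomers.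

This reaction's class has a card, which rests on 53 reactions of our own computing; each is, as drawn, an azide-tetrazole ring closure, and has a path that joins its two ends; all of them start from a 2-azidopyridine with a group at position 5. A barrier counts from the minimum at the reactant end of the path; all energies are electronic, at ωB97M-V/def2-TZVP//B3LYP-D3(BJ)/def2-SVP in the gas phase. The card's barriers have a median of 20.2 kcal/mol; eight of ten lie between 19.9 kcal/mol and 20.5 kcal/mol. With each member left out in turn, the median of the others misses its barrier by 0.2 kcal/mol on the mean and comes within two kcal/mol for 100% of them. This reaction's own estimate, made without it, is 20.2 kcal/mol. The barrier from the calculation itself is 20.3 kcal/mol. Against the card's middle eight tenths this barrier lies inside the span. The estimate missed by 0.1 kcal/mol, too low; that is about as large as the card's mean error of 0.2 kcal/mol. At the saddle point, for N6-N9 eight of ten of the card's reactions have 1.97 Å to 1.98 Å, the card estimates 1.98 Å, and the calculation gives 1.97 Å. Judged by how far the bond changes have come, the transition state is early.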